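`[Ru:1]<-1(<-[P:4](C2CCCCC2)(C2CCCCC2)C2CCCCC2)(<-[CH2:5]=[CH:3]1[C@]1(C)[C@H](CC2=C(C)C(=O)N[C@@H]2C1)C(=C)C(OC)=O)([Cl])([Cl])=[CH:2]c1ccc(cc1)F`

The organic partner is a lactam, a five-membered ring fused to a six-membered ring, and it sits on Ru1 through the vinyl group C3-C5 on its quaternary ring carbon. That same carbon carries a methyl group, and its ring neighbour carries an acrylate methyl ester. Here is the step: `[Ru:1]<-1(<-[P:4](C2CCCCC2)(C2CCCCC2)C2CCCCC2)(<-[CH2:5]=[CH:3]1[C@]1(C)[C@H](CC2=C(C)C(=O)N[C@@H]2C1)C(=C)C(OC)=O)([Cl])([Cl])=[CH:2]c1ccc(cc1)F>>[Ru:1]1([Cl])([C@H:2]([CH2:5][C@@H:3]1[C@]1(C[C@H]2NC(=O)C(=C2C[C@@H]1C(=C)C(=O)OC)C)C)c1ccc(F)cc1)(<-[P:4](C1CCCCC1)(C1CCCCC1)C1CCCCC1)[Cl]`. What happens here is the closure of a four-membered ring from a ruthenium carbene and a bound alkene. An arrow shows a ligand atom that lends electrons to the metal, and neighbouring carbons with arrows are held side-on as one unit. The ligands of Ru1 at the start include tricyclohexylphosphine and two chloride ligands. Ru1 also carries C2, the carbene carbon, which bears a fluorophenyl group. In the drawing C2-C5 forms; the side-on hold of the alkene gives way to a bond from C3 to Ru1. The new ring holds Ru1, C2, C5 and C3, and the phosphine and both chlorides stay on Ru1 in the end drawing. The acrylate alkene and the lactam are bystanders here.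

The drawing leaves me with some questions. How far apart are C2 and C5 at the transition state? Does C5 stay in touch with Ru1 once the ring is shut? What happens to the phosphine along the way? What does the step cost, and where does it finish?

The source of both energies and geometries is the neural network potential OrbMol v2; OrbMol v2 imitates ωB97M-V/def2-TZVPD; a small network trained at that level on like steps corrected energies and geometries alike. All three points were computed with paired spins, as a singlet. Now the shape, point by point, starting at the carbene carbon. Ru1-C2 is 1.87 Å at the transition state, against 1.83 Å before the step and 1.99 Å after the step. Then the old alkene. C3-C5 passes from 1.36 Å through 1.42 Å at the saddle point to 1.58 Å. Now the main event. C2-C5 runs from 2.00 Å at the transition state to 1.57 Å after the step. On the metal side, at the saddle point Ru1-C3 is 2.15 Å, after the step 1.96 Å. Ru1-C5 is 2.25 Å at the transition state and 2.22 Å after the step, and at the end C5 is within reach of Ru1, a contact that is not drawn. Ru1-P4 is 2.35 Å before the step, 2.43 Å at the saddle point and 2.41 Å after the step.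

Time for the energies. Values are gas-phase electronic energy, counted from the first minimum. This step has a 3.7 kcal/mol barrier. The barrier is that of a single initial conformer. The end lies at -0.8 kcal/mol against the start, which counts as level. The electronic energies hold no zero-point energy. Just this step of the cycle was calculated.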